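Which groups sit on the reacting atoms? The reaction as drawn is `[CH3:8][OH:4].C[C:2](C)=[N:9]c1ccc(Br)cc1>>[CH2:8]=[O:4].C[CH:2](C)[NH:9]c1ccc(Br)cc1`. On the left, C8 is the carbon of the alcohol: it carries three hydrogens, one of them H8, and its remaining bond runs to O4, which bears H4. C2 is the imine carbon: two methyl groups sit on it, and it carries no hydrogen. N9 is the other end of the imine double bond. A bromophenyl group sits on N9, with the bromine para to the nitrogen, and N9 carries no hydrogen either.

What stands on the right? The one-carbon product is formaldehyde, `[CH2:8]=[O:4]`, and the other product is the amine `C[CH:2](C)[NH:9]c1ccc(Br)cc1`. C2 now carries the former H8, and N9 now carries the former H4. The alcohol has parted with two hydrogens, one from its carbon and one from its oxygen, and the imine has taken up both.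

Which bonds must change to get there? Two bonds break, H8-C8 and O4-H4. Two bonds form, H8-C2 and H4-N9. Two further bonds stay in place and change their order: C8-O4 rises to a double bond and C2-N9 drops to a single bond.

Does anything else take part? The two methyl groups stay on C2 and the bromophenyl group stays on N9. Two molecules go in and two come out, with the alcohol oxidised to formaldehyde and the imine reduced to the amine in the same step.

How high is the barrier of this step, and how far does the number differ between the calculations?

Energies are electronic, at B3LYP-D3(BJ)/def2-SVP; the barrier is counted from the complex of the two partners; each number in a solvent rests on single points at the gas-phase geometries and is set against the gas phase; 0.5 kcal/mol or less counts as about the same.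

For the passage of H8 and H4 from the alcohol to the imine, the calculation finds a barrier of 31.7 kcal/mol in the gas phase.

With the conductor-like model, acetonitrile lowers the barrier by 0.1 kcal/mol; toluene leaves it unchanged to the tenth of a kcal/mol: both count as about the same as in the gas phase.

With SMD, acetonitrile raises the barrier by 0.2 kcal/mol; toluene raises it by 0.5 kcal/mol: both count as about the same as in the gas phase.

Which of the two continuum models is used, the conductor-like one or SMD, moves the barrier by no more than 0.5 kcal/mol for either solvent.

The charges are IAO charges.

The named atoms are the hydrogens H8 and H4, C8 and O4 of the alcohol, and C2 and N9 of the imine; at them H8-C8 and O4-H4 break, H8-C2 and H4-N9 form, C8-O4 rises to a double bond and C2-N9 drops to a single bond.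

Signs aside, the named atoms bear 0.20 e less charge at the transition state than at the reactant end of the path.

In every 100 steps computed alike whose named atoms bear over 0.10 e less charge, signs aside, at the transition state, acetonitrile in the conductor-like model lowers the barrier in 31, raises it in 34 and leaves it about the same in 35: this step belongs to the 35 with about the same barrier; in SMD acetonitrile leaves this step's barrier about the same.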